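The forecaster thought at once of the three-atom chain in one molecule and the terminal double bond in the other. The step as drawn is `CC(=O)[N-:9][N+:2](C)=[CH2:5].C=CC[CH:6]=[CH2:4]>>C=CC[C@H:6]1[CH2:5][N:2](C)[N:9](C(C)=O)[CH2:4]1`. The step drawn here, read from left to right, is a 1,3-dipolar cycloaddition of an azomethine imine to an alkene. Partner A is `[CH2:5]=[N+:2](C)[N-:9]C(C)=O`, which bears N2, C5 and N9, and partner B is `C=CC[CH:6]=[CH2:4]`, which bears C4 and C6.

In partner A the methylene carbon C5 is doubly bonded to N2, which carries a methyl group and a formal positive charge, while N9 carries the acetyl group and a formal negative charge. In partner B an allyl group stands on C6, and the double bond C6-C4 is the one that reacts. The second double bond of partner B lies beyond a saturated carbon and stays unchanged in the product. Two bonds form, C5-C6 and N9-C4. C5-N2 drops to a single bond, and C6-C4 drops to a single bond. The product holds a five-membered ring with its two nitrogen atoms side by side.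

The forecaster reasoned that the acetyl group should pull electron density from N9 and make that end of the dipole less nucleophilic. It judged that the methyl on N2 and the bare methylene should leave C5 electrophilic. The forecaster thought the alkene unactivated, with only a weakly donating group on C6. It concluded that the alkene should push electrons into the dipole at its carbon end. The forecaster expected N9-C4 to stay noticeably longer than C5-C6 at the transition state. It reasoned from a neutral dipole and an unactivated alkene to a definite figure for the barrier above the encounter complex in the gas phase. The forecaster argued that a product considerably more stable than the reactants and two bonds still long should make the transition state central.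

With the forecast on record, the calculation can be taken one question at a time, beginning with the path and the geometry of its saddle point. As for the path itself, the path runs in one stage. The transition state in question has the endo shape, with the allyl group as the reference group. The optimised structure has C5-C6 measuring 2.25 Å at the transition state. The forecast of 2.20 Å for C5-C6 came out 0.05 Å too short, which counts as a hit. The other forming bond appears with N9-C4 measuring 2.28 Å. On the nitrogen-carbon distance, the forecast of 2.48 Å for N9-C4 came out 0.20 Å too long. The closed ring has C5-C6 measuring 1.54 Å at the product end of the path and N9-C4 measuring 1.47 Å.

Energy comes next, and the convention needs stating: barriers are counted from the complex of the two partners; unless something else is named they are given in electronic energy, in the gas phase, at ωB97M-V/def2-TZVP//B3LYP-D3(BJ)/def2-SVP. Reaching the saddle point costs each partner a distortion, and the electronic distortion energy of partner A at B3LYP-D3(BJ)/def2-SVP in the gas phase, 13.6 kcal/mol, is larger than that of partner B, 7.3 kcal/mol. Set against this distortion is an electronic interaction energy of -13.1 kcal/mol between the two distorted partners at the transition state at B3LYP-D3(BJ)/def2-SVP in the gas phase. Keeping the structures of the saddle point and of the minima on both sides as B3LYP-D3(BJ)/def2-SVP gave them, the barrier in electronic energy above the complex of the two partners in the gas phase is 11.5 kcal/mol at B3LYP-D3(BJ)/def2-SVP, 14.7 kcal/mol at ωB97X-D/6-311+G(d,p), 13.8 kcal/mol at ωB97X-D/def2-SVP, 15.6 kcal/mol at ωB97X-D/def2-TZVP and 14.9 kcal/mol at ωB97M-V/def2-TZVP. The blind forecast of 15.0 kcal/mol for the barrier in electronic energy above the complex of the two partners at ωB97M-V/def2-TZVP//B3LYP-D3(BJ)/def2-SVP in the gas phase came out 0.1 kcal/mol too high, which counts as a hit. Closing the ring comes with a -42.8 kcal/mol reaction energy in electronic energy between the minima at the two ends of the path at ωB97M-V/def2-TZVP//B3LYP-D3(BJ)/def2-SVP in the gas phase.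

Bond orders are Wiberg bond orders in the IAO basis and charges are IAO charges, at B3LYP-D3(BJ)/def2-SVP. The remaining question concerns how far the bonds have come at the saddle point. The two forming bonds appear with a C5-C6 bond order of 0.33 at the transition state and an N9-C4 bond order of 0.28. The bonds drawn double in the reactants show a C5-N2 bond order of 1.41 and a C6-C4 bond order of 1.58. Measured against the whole path, C5-C6 stands at 34% of its change in bond order, and N9-C4 stands at 28% of its change in bond order. On average the two forming bonds stand at 31% of their change in bond order. The same structure has a synchronicity of 0.90 at the transition state. The blind forecast that the transition state would be central does not hold: this is an early transition state.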